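Start with the groups on the reacting atoms as drawn in `CC[C:9](C)=[N+:4]=[N-:3].C[CH:7]=[CH2:5]>>CC[C@:9]1(C)[N:4]=[N:3][CH2:5][C@@H:7]1C`.

The step drawn here, read from left to right, is a 1,3-dipolar cycloaddition of a diazo compound to an alkene.

What sits on the diazo carbon? You find a methyl and an ethyl group on C9, and no hydrogen. Next to it, N4 is the central nitrogen with the formal plus charge, and N3 is the terminal nitrogen with the formal minus charge. The other molecule is propene: C7 carries a methyl group and one hydrogen, and C5 is its methylene end. What do you see on the product side? One molecule, a five-membered ring with two adjacent nitrogens and no formal charges. Which bonds are new? Two bonds form: C9-C7 and N3-C5. Which bonds are gone? As drawn, no bond breaks outright: C9-N4 drops to a single bond, and C7-C5 drops to a single bond. C9 and C7 are stereocentres in the product, each with the configuration drawn.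

In this class two molecules become one; everything here is at B3LYP-D3(BJ)/def2-SVP in the gas phase, the geometries and harmonic frequencies too; the two reaction energies told here are taken between the separate, relaxed molecules of the two sides, as the product side's energy less the reactant side's. A correction of +5.3 kcal/mol leads from this step's reaction energy of -34.2 kcal/mol in electronic energy to -28.9 kcal/mol with zero-point energy. Every vibration keeps some energy even at absolute zero, its zero-point energy; where two molecules join, part of their translation and rotation turns into new vibrations, which add to the product side's zero-point energy. Over 22,029 computed steps of every class in which two molecules become one (up to 28 non-hydrogen atoms), around a median of +4.5 kcal/mol, four in five of the corrections lie from +3.4 kcal/mol to +5.6 kcal/mol; for a similar step of a class not counted here: add 4.5 kcal/mol to its electronic reaction energy; margin 1.1 kcal/mol. That count is mostly of cycloadditions, though, and a whole class of any kind can lie outside its margin. Set apart as this class, 719 counted steps show a median correction of +4.9 kcal/mol, with +4.1 kcal/mol to +5.6 kcal/mol for four in five; this step's own correction lies inside that range. Knowing the class sharpens the estimate: add 4.9 kcal/mol to the electronic reaction energy of a further step to reach the one with zero-point energy, margin 0.8 kcal/mol, that range's farthest reach from its median; the margins told here describe the correction's spread, not the reaction energy's accuracy. For this step the count of molecules alone leads to -29.7 kcal/mol, the calculation to -28.9 kcal/mol: a gap of 0.8 kcal/mol, inside the count's margin of 1.1 kcal/mol. With the class known, -34.2 kcal/mol plus 4.9 kcal/mol comes to -29.3 kcal/mol, which leaves 0.4 kcal/mol to the computed -28.9 kcal/mol, inside the class's margin of 0.8 kcal/mol; of the two the class's rule lands nearer.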